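Which atoms react when nitrous oxide adds to this alkyne, and what margin do I keep on the barrier of a further step of this kind?

Look at what sits at the reacting atoms in the drawing: `[N-:2]=[N+:7]=[O:8].c1cncc(C[C:5]#[CH:1])c1>>c1cncc(C[c:5]2[n:2][n:7][o:8][cH:1]2)c1`. As drawn, from left to right, this step is a 1,3-dipolar cycloaddition of nitrous oxide to an alkyne. The alkyne is terminal: C1 carries one hydrogen, and C5 carries a methylene group, which links it to the pyridine ring at the position meta to the ring nitrogen. Nitrous oxide carries no substituent at all. It is a chain of three atoms, with N2 at one end bearing the formal negative charge, N7 in the middle bearing the formal positive charge, and O8 at the other end. The two ends of that chain are the atoms that react. O8-C1 forms at the terminal carbon and N2-C5 forms at the carbon bearing the methylene group, two new bonds in the same step. They close a five-membered ring of C5, N2, N7, O8 and C1. The triple bond C1-C5 becomes a ring bond, O8-N7 and N7-N2, each drawn double in nitrous oxide, become ring bonds as well, and the drawn product has no formal charges.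

The level is B3LYP-D3(BJ)/def2-SVP throughout, and the kind of energy is electronic; the structures are the gas-phase ones throughout, and a solvent model is laid on them in single-point calculations; the zero of every barrier is the separated molecules. From a conductor-like polarizable continuum model of acetonitrile to the SMD (solvation model based on density) continuum model of acetonitrile this step's barrier goes from 25.1 kcal/mol to 23.9 kcal/mol, a shift of -1.2 kcal/mol with the change of model. Across the 99 steps counted in this class, the shift of the barrier has -1.1 kcal/mol as its median and -1.2 kcal/mol to -0.7 kcal/mol as the span of eight in ten; this step, itself counted, lies at the lower edge of that span. For a further step that belongs to this class, the barrier in the SMD model of acetonitrile is estimated as the one in the conductor-like model of acetonitrile less 1.1 kcal/mol; the margin that goes with the estimate is 0.4 kcal/mol, the span's greatest distance from the median; no error of a continuum model is in that margin, only the spread of the shift. This step's barrier by the rule is 25.1 kcal/mol less 1.1 kcal/mol, which is 24.0 kcal/mol; the barrier computed in the SMD model of acetonitrile is 23.9 kcal/mol, a distance of 0.1 kcal/mol, inside the margin; had nothing been taken off, 1.2 kcal/mol would lie between the two.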